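Consider the step `C/[N:7]=[N+:3](\C)[N-:8]C(=O)C(F)(F)F.CC(=O)O[CH:6]=[CH2:9]>>CC(=O)O[C@@H:6]1[N:7](C)[N:3](C)[N:8](C(=O)C(F)(F)F)[CH2:9]1`. In the three-nitrogen chain, N7 carries a methyl group and is doubly bonded to N3. The central N3 carries a second methyl group and the formal positive charge, and N8 carries the formal negative charge and a trifluoroacetyl group. In the alkene, C6 bears the acetoxy group and C9 is a methylene end.

The step drawn here, read from left to right, is a 1,3-dipolar cycloaddition of an azimine to an alkene.

Two bonds form: N7-C6 forms at the carbon with the acetoxy group, and N8-C9 forms at the methylene end. As drawn, N7-N3 drops to a single bond, and C6-C9 drops to a single bond. The product holds a five-membered ring of three nitrogens and two carbons.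

The saddle point has endo shape, with acetoxy as the reference group. It and the minima on both sides were optimised at B3LYP-D3(BJ)/def2-SVP, and every other level discussed here is a single point on those geometries. What barrier does each level assign to this one saddle point? What reaction energy does each assign to the step? How far does each single point lie from the geometry's own level?

Barriers are counted from the separated molecules; unless something else is named they are given in electronic energy, in the gas phase, at B3LYP-D3(BJ)/def2-SVP. The starting figure for this saddle point is a 6.1 kcal/mol barrier in electronic energy above the separated molecules at B3LYP-D3(BJ)/def2-SVP in the gas phase. The first single point returns a 17.0 kcal/mol barrier in electronic energy above the separated molecules at B3LYP/6-31G(d)//B3LYP-D3(BJ)/def2-SVP in the gas phase. Three levels then share one functional and run from one basis set to the next, and the first of them yields a 10.2 kcal/mol barrier in electronic energy above the separated molecules at M06-2X/6-31G(d)//B3LYP-D3(BJ)/def2-SVP in the gas phase. The second of the three yields a 13.8 kcal/mol barrier in electronic energy above the separated molecules at M06-2X/6-311+G(d,p)//B3LYP-D3(BJ)/def2-SVP in the gas phase. The third yields a 17.5 kcal/mol barrier in electronic energy above the separated molecules at M06-2X/def2-TZVP//B3LYP-D3(BJ)/def2-SVP in the gas phase. A final single point, with another functional, yields a 13.5 kcal/mol barrier in electronic energy above the separated molecules at PBE0-D3(BJ)/def2-TZVP//B3LYP-D3(BJ)/def2-SVP in the gas phase.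

The reaction energies come in the same sequence of levels. First stands a -48.1 kcal/mol reaction energy in electronic energy between the separate, relaxed molecules of the two sides at B3LYP-D3(BJ)/def2-SVP in the gas phase. The next entry is a -38.3 kcal/mol reaction energy in electronic energy between the separate, relaxed molecules of the two sides at B3LYP/6-31G(d)//B3LYP-D3(BJ)/def2-SVP in the gas phase. The three levels with a shared functional begin with a -54.5 kcal/mol reaction energy in electronic energy between the separate, relaxed molecules of the two sides at M06-2X/6-31G(d)//B3LYP-D3(BJ)/def2-SVP in the gas phase. The second of them has a -50.0 kcal/mol reaction energy in electronic energy between the separate, relaxed molecules of the two sides at M06-2X/6-311+G(d,p)//B3LYP-D3(BJ)/def2-SVP in the gas phase. The third has a -46.5 kcal/mol reaction energy in electronic energy between the separate, relaxed molecules of the two sides at M06-2X/def2-TZVP//B3LYP-D3(BJ)/def2-SVP in the gas phase. The sequence closes with a -46.8 kcal/mol reaction energy in electronic energy between the separate, relaxed molecules of the two sides at PBE0-D3(BJ)/def2-TZVP//B3LYP-D3(BJ)/def2-SVP in the gas phase.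

There remains the distance of each single point from the starting figure for the barrier. For the first single point, set against B3LYP-D3(BJ)/def2-SVP, B3LYP/6-31G(d)//B3LYP-D3(BJ)/def2-SVP raises the barrier, counted from the separated molecules, by 10.9 kcal/mol, both in electronic energy in the gas phase. Among the three levels with a shared functional, set against B3LYP-D3(BJ)/def2-SVP, M06-2X/6-31G(d)//B3LYP-D3(BJ)/def2-SVP raises the barrier, counted from the separated molecules, by 4.1 kcal/mol, both in electronic energy in the gas phase. For the second of these, set against B3LYP-D3(BJ)/def2-SVP, M06-2X/6-311+G(d,p)//B3LYP-D3(BJ)/def2-SVP raises the barrier, counted from the separated molecules, by 7.8 kcal/mol, both in electronic energy in the gas phase. For the third, set against B3LYP-D3(BJ)/def2-SVP, M06-2X/def2-TZVP//B3LYP-D3(BJ)/def2-SVP raises the barrier, counted from the separated molecules, by 11.5 kcal/mol, both in electronic energy in the gas phase. Finally, set against B3LYP-D3(BJ)/def2-SVP, PBE0-D3(BJ)/def2-TZVP//B3LYP-D3(BJ)/def2-SVP raises the barrier, counted from the separated molecules, by 7.4 kcal/mol, both in electronic energy in the gas phase.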